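In `O=[C:6]1[CH2:5][CH:3]=[C:1](C2CCCC2)[CH2:7][O:4]1` a cyclopentyl group is attached to C1, and C1 shares the ring double bond with C3, which carries one hydrogen. The third bond of C1 within the ring goes to C7, a methylene carbon bonded to the ring oxygen O4. On the other side of C3 stands C5, a second methylene carbon, and C5 is bonded to the carbonyl carbon C6. C6 is joined to O4 and also bears the carbonyl oxygen outside the ring. The molecule is a cyclic ester with a six-membered ring of five carbons and one oxygen. The cyclopentyl group is its one carbon substituent on the ring, and no group stands on either methylene carbon.

In the reaction this ring comes apart into two molecules. C5-C6 breaks and C7-O4 breaks, and these are the two ring bonds that are lost. O4-C6 rises to a double bond, and O4 and C6 leave with the carbonyl oxygen as carbon dioxide, `O=C=O`. The four carbons C5, C3, C1 and C7 remain linked as a chain. In that chain C5-C3 rises to a double bond, C1-C7 rises to a double bond, and C3-C1 drops to a single bond. The chain is the diene `[CH2:5]=[CH:3][C:1](=[CH2:7])C1CCCC1`, with C5 and C7 as its two methylene ends and with C3 and C1 as its inner carbons. C3 keeps its hydrogen. The cyclopentyl group stays on C1 and so ends up on an inner carbon of the diene, and its ring keeps all its bonds.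

A card of this reaction's class is counted over 34 reactions that we have computed ourselves, each with a path that joins its two ends; each is, as drawn, a retro-hetero-Diels-Alder loss of carbon dioxide from a 3,6-dihydro-2-pyranone to a diene; all of them start from a 3,6-dihydro-2-pyranone with a group at position 5. A barrier counts from the minimum at the reactant end of the path; all energies are electronic, at ωB97M-V/def2-TZVP//B3LYP-D3(BJ)/def2-SVP in the gas phase. From 44.6 kcal/mol to 47.2 kcal/mol run the middle eight tenths of the card's barriers; the median of all is 46.3 kcal/mol. As an estimate for a member left out, the median of the others has a mean absolute error of 0.8 kcal/mol; for 85% of the members it lies within two kcal/mol. The card's estimate for this reaction, made without it, comes to 46.3 kcal/mol. Its calculated barrier is 46.5 kcal/mol. That lies inside the span of the card's middle eight tenths. The estimate came out 0.2 kcal/mol too low, a miss smaller than the card's mean error of 0.8 kcal/mol. At the saddle point, for C5-C6 eight of ten of the card's reactions have 1.77 Å to 1.82 Å, the card estimates 1.79 Å, and the calculation gives 1.77 Å; for C7-O4 eight of ten of the card's reactions have 2.13 Å to 2.18 Å, the card estimates 2.16 Å, and the calculation gives 2.17 Å. The saddle point is central, judged by how far the bond changes have come.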